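The question is what happens when the ylide in `CC[S@+:6]([CH2:3][CH3:2])[CH-:7]c1ccccc1>>[CH2:2]=[CH2:3].CC[S:6][CH2:7]c1ccccc1` comes apart: which bonds change, how high the barrier stands and what the transition state looks like.

The forecaster could see the structures, the bonds that change, the level and the medium, but it could see no number of the calculation. As drawn, S6 carries a formal positive charge and is bonded to three carbons: those of an ethyl group, C3 and C7. C3 is joined to C2, which bears H2. C7 carries a formal negative charge and the phenyl ring. H2-C7 forms, H2-C2 and C3-S6 break, and C2-C3 rises to a double bond. The products carry no formal charge. As drawn, from left to right, this step is an alpha',beta elimination of a free sulfonium ylide over five centres, the ylide carbon taking the beta hydrogen, giving an alkene and a sulfide.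

The forecaster reasoned that C7 should act as an internal base toward H2. It thought that the phenyl ring would lower the basicity of C7 and raise the barrier somewhat. The forecaster argued that the positive sulfur should weaken C3-S6 and make H2 more acidic. The forecaster judged the barrier by weighing these effects against the drive of the ylide to become neutral. It reasoned that the neutral products should lie below the reactant. The forecaster pictured a central transition state. H2 should stand between C2 and C7 at that point, with H2-C2 still the shorter contact.

Now the energies. The setting, unless another is named: electronic energy, ωB97M-V/def2-TZVP//B3LYP-D3(BJ)/def2-SVP, the gas phase, with a barrier measured from the minimum at the reactant end of the path. Over the whole step, the calculation gives a reaction energy of -23.2 kcal/mol at ωB97M-V/def2-TZVP//B3LYP-D3(BJ)/def2-SVP in the gas phase, in electronic energy, between the minima at the two ends of the path. The saddle point on this path has a single imaginary frequency of 561i cm-1, and the path runs in one stage. The climb to that saddle point comes to a 21.6 kcal/mol barrier at ωB97M-V/def2-TZVP//B3LYP-D3(BJ)/def2-SVP in the gas phase, in electronic energy, above the minimum at the reactant end of the path. The blind forecast of 24.0 kcal/mol for the barrier in electronic energy above the minimum at the reactant end of the path at ωB97M-V/def2-TZVP//B3LYP-D3(BJ)/def2-SVP in the gas phase was 2.4 kcal/mol too high.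

Next comes the hydrogen in transit between C2 and C7. The optimised structures have H2-C2 measuring 1.10 Å at the reactant end of the path and H2-C2 measuring 1.24 Å at the transition state. The forecast of 1.32 Å for H2-C2 was 0.08 Å too long, which counts as a hit. On the receiving side, the computed path has H2-C7 measuring 1.10 Å at the product end of the path and H2-C7 measuring 1.63 Å at the transition state. The forecast of 1.42 Å for H2-C7 was 0.21 Å too short. At sulfur, the calculation has C3-S6 measuring 1.88 Å at the reactant end of the path and C3-S6 measuring 2.45 Å at the transition state.

By bond order is meant the Wiberg bond order in the IAO basis, by charge the IAO charge, at B3LYP-D3(BJ)/def2-SVP. The ylide carbon appears as C7 with a charge of -0.59 e at the reactant end of the path and C7 with a charge of -0.41 e at the transition state. The sulfur appears as S6 with a charge of 0.72 e at the reactant end of the path and S6 with a charge of 0.38 e at the transition state. The computed saddle point carries H2-C2 with a bond order of 0.65, H2-C7 with a bond order of 0.28 and C3-S6 with a bond order of 0.37. Within the departing fragment the calculation has C2-C3 with a bond order of 1.31. Of the stretching of the three forming and breaking bonds in the imaginary mode, H2-C7 makes up 69%. Of the stretching of the three forming and breaking bonds in the imaginary mode, C3-S6 makes up 3%.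

How far have the bonds come? H2-C2 has covered 32% of the way to its product bond order at the transition state, and H2-C7 has covered 29% of the way to its product bond order. C3-S6 has covered 56% of the way to its product bond order. The three forming and breaking bonds have made 39% of their change in bond order on average, with a synchronicity of 0.79 at the transition state. That leaves the character of the saddle point: the blind forecast that the transition state would be central does not hold: this is an early transition state.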